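As drawn in `N#CC[C:8](CC#N)=[S+:7][O-:4].FC(F)(F)[C:6]#[CH:9]>>N#CC[C:8]1(CC#N)[S:7][O:4][CH:9]=[C:6]1C(F)(F)F`, two cyanomethyl groups sit on C8, a trifluoromethyl group sits on C6, and C9 carries one hydrogen. The step drawn here, read from left to right, is a 1,3-dipolar cycloaddition of a sulfine (a thiocarbonyl oxide) to an alkyne.

The first reactant, `N#CC[C:8](CC#N)=[S+:7][O-:4]`, has a chain of three heavy atoms at its centre: C8 is double-bonded to S7, and S7 is single-bonded to O4. S7 bears a positive formal charge and O4 a negative one, and O4 has no other neighbour. Each cyanomethyl group is attached to C8 through its methylene carbon. The second reactant, `[CH:9]#[C:6]C(F)(F)F`, is a terminal alkyne with a triple bond between C6 and C9. C9 is its hydrogen-bearing end, and C6 is linked to the carbon of the trifluoromethyl group.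

The product side holds one molecule, `N#CC[C:8]1(CC#N)[S:7][O:4][CH:9]=[C:6]1C(F)(F)F`, with a five-membered ring made of C8, S7, O4, C9 and C6, and with no formal charges drawn. Two bonds form. C8-C6 forms between the carbon with the two cyanomethyl groups and the carbon with the trifluoromethyl group. O4-C9 forms between the oxygen and the hydrogen-bearing alkyne carbon. No bond is drawn as lost outright. C8-S7 drops to a single bond, and C6-C9 is drawn as a double bond in the ring. In the product, C8 has four single bonds: to the two methylene carbons, to S7 and to C6.

The energies are electronic, in the gas phase; both levels are run on one set of geometries, from B3LYP-D3(BJ)/def2-SVP; a reaction energy is the difference between the separate, relaxed molecules of the two sides. From B3LYP-D3(BJ)/def2-SVP to B3LYP-D3(BJ)/def2-TZVP this step's reaction energy goes from -72.5 kcal/mol to -52.1 kcal/mol; the shift is +20.4 kcal/mol. Over 679 counted steps of this class, the median shift is +19.0 kcal/mol, with eight of ten between +17.7 kcal/mol and +20.7 kcal/mol; this step, one of those counted, lies inside that span. For a further step in this class, add 19.0 kcal/mol to the value at B3LYP-D3(BJ)/def2-SVP, and the result estimates that step's reaction energy at B3LYP-D3(BJ)/def2-TZVP, usually to within 1.7 kcal/mol (how far that span reaches from its median); what the margin covers is the shift's spread among the counted steps, not the error of either level. Worked on this step, -72.5 kcal/mol plus 19.0 kcal/mol makes -53.5 kcal/mol, where B3LYP-D3(BJ)/def2-TZVP gives -52.1 kcal/mol; the difference, 1.4 kcal/mol, is inside the margin.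

How often such an estimate holds was counted on some computed cases of the class; for further cases it may hold less often.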